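`O=[C:4]1[CH2:9][CH:1]=[C:7](c2ccc(F)cc2)[CH2:3][O:2]1`

The bonds C9-C4 and C3-O2 have to break, and no new bond joins atoms that are apart in the reactant. Four further bonds change order: C9-C1 rises to a double bond, C7-C3 rises to a double bond, O2-C4 rises to a double bond, and C1-C7 drops to a single bond. The whole change, with its labels, is `O=[C:4]1[CH2:9][CH:1]=[C:7](c2ccc(F)cc2)[CH2:3][O:2]1>>O=[C:4]=[O:2].Fc1ccc([C:7]([CH:1]=[CH2:9])=[CH2:3])cc1`.

The reactant, `O=C1CC=C(c2ccc(F)cc2)CO1`, contains a six-membered ring of five carbons and one oxygen. In labelled form it is `O=[C:4]1[CH2:9][CH:1]=[C:7](c2ccc(F)cc2)[CH2:3][O:2]1`. Read round the ring, the atoms run C4, C9, C1, C7, C3, O2, and O2 links back to C4. C4 is the carbonyl carbon of a cyclic ester: it carries an exocyclic oxygen by a double bond, and O2 is the single-bonded oxygen of the ester group. C9 is a methylene carbon between C4 and C1. C1 carries one hydrogen and is doubly bonded to C7. C7 bears no hydrogen; its substituent is a para-fluorophenyl group. C3 is a second methylene carbon, between C7 and O2.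

Two molecules come out of the one ring. C4, O2 and the exocyclic oxygen leave as carbon dioxide, `O=C=O`. The four remaining ring carbons stay joined as a chain and make up the diene `[CH2:9]=[CH:1][C:7](=[CH2:3])c1ccc(F)cc1`, in which C3 and C9 are the terminal methylene carbons and C7 and C1 are the inner carbons. Every hydrogen stays on the carbon that carried it. The para-fluorophenyl group stays on C7, so in the product it stands on an inner diene carbon, between the methylene end C3 and the carbon C1, and its fluorine remains para to that attachment.

This reaction's class has a card, which rests on 34 reactions of our own computing; each is, as drawn, a retro-hetero-Diels-Alder loss of carbon dioxide from a 3,6-dihydro-2-pyranone to a diene, and has a path that joins its two ends; all of them start from a 3,6-dihydro-2-pyranone with a group at position 5. Energies are electronic energies at ωB97M-V/def2-TZVP//B3LYP-D3(BJ)/def2-SVP in the gas phase; a barrier counts from the minimum at the reactant end of the path. Eight of ten barriers of the card lie between 44.6 kcal/mol and 47.2 kcal/mol; the median is 46.3 kcal/mol. The card's test on itself: each member is left out in turn and given the median of the others; the mean absolute error is 0.8 kcal/mol, and 85% of the estimates lie within two kcal/mol. This reaction's own estimate, made without it, is 46.3 kcal/mol. Computed for this reaction itself, the barrier is 46.1 kcal/mol. Among the card's barriers this one lies inside the span that holds eight of ten. The estimate is 0.2 kcal/mol too high; this miss is smaller than the card's mean error, 0.8 kcal/mol. At the saddle point, for C9-C4 eight of ten of the card's reactions have 1.77 Å to 1.82 Å, the card estimates 1.79 Å, and the calculation gives 1.79 Å; for C3-O2 eight of ten of the card's reactions have 2.13 Å to 2.18 Å, the card estimates 2.16 Å, and the calculation gives 2.16 Å. The saddle point is central, judged by how far the bond changes have come.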